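On seeing the structures, the forecaster thought about the class of the step. I write the step down: `C1C[C:3](=[CH2:4])[C:9]1=[CH2:7].C/[N:8]=[CH:2]/c1ccoc1>>C[N:8]1[CH2:4][C:3]2=[C:9](CC2)[CH2:7][C@H:2]1c1ccoc1`.

The step drawn here, read from left to right, is a hetero-Diels-Alder reaction of a diene with a heterodienophile.

Partner A is `[CH2:7]=[C:9]1CC[C:3]1=[CH2:4]`, which bears C3, C4, C7 and C9, and partner B is `C/[N:8]=[CH:2]/c1ccoc1`, which bears C2 and N8.

I stay with the drawing for a moment. C3 and C9 are neighbours in a four-membered ring, and each carries a methylene group. Those methylene carbons are C4 and C7. C2 and N8 are the two ends of the imine bond. A furan ring hangs on C2, and a methyl group hangs on N8.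

Now I count the changes. Two bonds form: C4-N8 and C7-C2. They close a six-membered ring made of N8, C4, C3, C9, C7 and C2. C9-C3 rises to a double bond. C3-C4 and C7-C9 drop to single bonds, and C2-N8 drops to a single bond. The four-membered ring stays in the product.

That settles what I can read off the page. Next I retell the expectations.

The forecaster reasoned that the small ring would hold the diene ready for reaction. It reasoned that the imine would be a neutral, unactivated dienophile, with neither acid nor a strong electron-withdrawing group to help. The forecaster expected the barrier to stand above that of a carbon-only cycloaddition with an activated alkene.

Then came the two new bonds. The forecaster reasoned that the furyl group on C2 would stabilise partial radical or cationic character at that carbon. It expected C7-C2 to be the shorter of the two new bonds at the transition state. The forecaster reasoned that nitrogen lone pair repulsion and the polarisation of the imine would delay C4-N8. It pictured a central transition state.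

Now I go to the calculation, and I commit to one question at a time. Energies come first, and I fix their ground. The setting, unless another is named: electronic energy, ωB97M-V/def2-TZVP//B3LYP-D3(BJ)/def2-SVP, the gas phase, with a barrier measured from the separated molecules.

I begin with the two ends of the step. Between them lies a -28.1 kcal/mol reaction energy at ωB97M-V/def2-TZVP//B3LYP-D3(BJ)/def2-SVP in the gas phase, in electronic energy, between the separate, relaxed molecules of the two sides.

How high is the climb? One answer is a barrier of 15.6 kcal/mol at B3LYP-D3(BJ)/def2-SVP in the gas phase, in electronic energy, above the separated molecules. The answer I carry forward is a barrier of 23.7 kcal/mol at ωB97M-V/def2-TZVP//B3LYP-D3(BJ)/def2-SVP in the gas phase, in electronic energy, above the separated molecules. The blind forecast of 27.0 kcal/mol for the barrier in electronic energy above the separated molecules at ωB97M-V/def2-TZVP//B3LYP-D3(BJ)/def2-SVP in the gas phase was 3.3 kcal/mol too high.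

Where does the energy go? The 16.4 kcal/mol of electronic energy to distort partner A, the 5.7 kcal/mol of electronic energy to distort partner B and the electronic interaction energy of -6.5 kcal/mol between them add up to the barrier of 15.6 kcal/mol in electronic energy above the separated molecules at B3LYP-D3(BJ)/def2-SVP in the gas phase.

I look at the frontier orbitals next. Partner A has the HOMO of partner A at -6.2 eV at B3LYP-D3(BJ)/def2-SVP and the LUMO of partner A at -1.1 eV at B3LYP-D3(BJ)/def2-SVP. Partner B has the HOMO of partner B at -6.3 eV at B3LYP-D3(BJ)/def2-SVP and the LUMO of partner B at -1.0 eV at B3LYP-D3(BJ)/def2-SVP. The gap from the HOMO of partner A to the LUMO of partner B at B3LYP-D3(BJ)/def2-SVP, 5.3 eV, and the gap from the HOMO of partner B to the LUMO of partner A at B3LYP-D3(BJ)/def2-SVP, 5.2 eV, are about the same.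

Now I turn to the geometry of the saddle point, one bond at a time. The optimised structure has C7-C2 at 2.85 Å at the transition state. The forecast of 2.15 Å for C7-C2 was 0.70 Å too short.

The nitrogen end comes next, with C4-N8 at 1.79 Å. The forecast of 2.35 Å for C4-N8 was 0.56 Å too long.

I want a yardstick for both. The other end of the path supplies it, with C7-C2 at 1.56 Å at the product end of the path and C4-N8 at 1.47 Å.

Is this a real saddle point? It carries a single imaginary frequency of 424i cm-1. I ask what moves in it. Of the stretching of the two forming bonds in the imaginary mode, C4-N8 makes up 95%.

How far has each bond come? I need a measure before I answer. The charges are IAO charges and the bond orders are of Wiberg's kind, in the IAO basis, at B3LYP-D3(BJ)/def2-SVP.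

I start with the carbon frame of partner A, which shows a C9-C3 bond order of 1.27 at the transition state, a C7-C9 bond order of 1.63 and a C3-C4 bond order of 1.31. The imine bond of partner B shows a C2-N8 bond order of 1.51.

Charges are worth one look, atom by atom. The path opens with -0.27 e on N8 at the reactant end of the path, and the saddle point has -0.17 e on N8 at the transition state. At the methylene end it opens with -0.29 e on C4 at the reactant end of the path, and the saddle point has -0.17 e on C4 at the transition state.

Last I take the two bonds that form. The saddle point has a C7-C2 bond order of 0.16 and a C4-N8 bond order of 0.59. C7-C2 stands at 16% of its change in bond order. C4-N8 stands at 59% of its change in bond order. The two forming bonds have made 38% of their change in bond order on average.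

The blind forecast that the transition state would be central does not hold: the transition state is early.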